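In `CC/[C:7](=[N:6]\C(F)(F)F)[N:9](C)[C:3](C)=O>>CC/[C:7]([N:6](C(F)(F)F)[C:3](C)=O)=[N:9]\C`, which bonds are made and broken, and how high is the barrier of the step?

The step drawn here, read from left to right, is a 1,3-shift of an acyl group between the two nitrogens of an amidine. C3-N6 is the bond to be made, and C3-N9 is the bond to be broken. C3 is the carbonyl carbon of the acetyl group, bonded to a methyl group and a doubly bonded oxygen, and it is the atom that passes from N9 to N6. The reactant and the product are isomers, and in both C7 is the amidine carbon and bears an ethyl group. In the reactant, N9 has three neighbours: C7, C3 and a methyl group. N6 has two: C7, joined by a double bond, and the carbon of a trifluoromethyl group. In the product, N6 has three neighbours: C7, C3 and the trifluoromethyl carbon. N9 has two: C7 and the methyl carbon. N9-C7 rises to a double bond, and C7-N6 drops to a single bond.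

The geometries are those optimised in the gas phase, and a solvent model enters by single-point energies on them; barriers are told in electronic energy, at B3LYP-D3(BJ)/def2-SVP; barriers are heights above the reactant at its lowest located minimum. For this step the calculation gives a barrier of 31.0 kcal/mol in the gas phase and of 29.7 kcal/mol in a conductor-like polarizable continuum model of acetonitrile: the change of medium shifts the barrier by -1.3 kcal/mol. In the class as counted, 86 steps, the same change of medium shifts the barrier by -2.1 kcal/mol in the median, and by -3.8 kcal/mol to -0.8 kcal/mol in eight of ten; this step is one of the counted; it lies within that span. Where a further step of this class comes in, its barrier in the gas phase less 2.1 kcal/mol stands for the one in the conductor-like model of acetonitrile; the margin on that is 1.7 kcal/mol, the span's greatest distance from the median; no error of a continuum model is in that margin, only the spread of the shift; more than half of the median shift is margin here (1.7 kcal/mol of 2.1 kcal/mol): the direction carries to a further step, the size much less so. Worked through for this step, 31.0 kcal/mol less 2.1 kcal/mol equals 28.9 kcal/mol; computed in the conductor-like model of acetonitrile, the barrier is 29.7 kcal/mol, a distance of 0.8 kcal/mol, inside the margin; with nothing taken off the gap would be 1.3 kcal/mol.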